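Start with the drawing, and look at which groups sit on the reacting atoms and next to them: `Fc1ccc([C:4]#[N+:7][CH2-:1])cc1.C[C@@H](Cl)[CH:2]=[O:5]>>C[C@@H](Cl)[C@@H:2]1[C:4](c2ccc(F)cc2)=[N:7][CH2:1][O:5]1`. As drawn, from left to right, this step is a 1,3-dipolar cycloaddition of a nitrile ylide to a carbonyl group.

What is the molecule on the left? It is the ylide, built around three atoms: C4, N7 and C1. C4 carries a phenyl ring with fluorine in the para position, and a triple bond joins it to N7. N7 bears the formal positive charge. C1 is a methylene end with the formal negative charge. And its partner? That is an aldehyde: C2 holds one hydrogen and a double bond to O5. Next to C2 stands a carbon that carries a chlorine, a methyl group and a hydrogen, with its configuration drawn.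

What do you find on the right? One neutral molecule, with no formal charges. It holds a five-membered ring, whose members are O5, C1, N7, C4 and C2. Which bonds are new? There are two: C4-C2 forms, joining the carbon with the fluorophenyl group to the aldehyde carbon, and C1-O5 forms, joining the methylene end to the oxygen. Which are gone? No bond is lost outright, but C2-O5 drops to a single bond, and the triple bond of the ylide appears in the product as a carbon-nitrogen double bond. In the product C2 is a stereocentre, carrying O5, C4, a hydrogen and the chlorine-bearing carbon, and the drawing gives its configuration.

Electronic energies in the gas phase are used throughout; one set of geometries, optimised at B3LYP-D3(BJ)/def2-SVP, serves both levels; a reaction energy is the difference between the separate, relaxed molecules of the two sides. At B3LYP-D3(BJ)/def2-SVP this step's reaction energy is -57.6 kcal/mol; at B3LYP-D3(BJ)/def2-TZVP it is -52.6 kcal/mol; that is a shift of +5.0 kcal/mol. For this class (51 counted steps), the median shift is +4.8 kcal/mol and eight of ten fall between +3.8 kcal/mol and +7.0 kcal/mol; this step is among those counted and lies inside that span. For a further step in this class, add 4.8 kcal/mol to its reaction energy at B3LYP-D3(BJ)/def2-SVP to estimate the one at B3LYP-D3(BJ)/def2-TZVP, allowing 2.2 kcal/mol, as far as that span reaches from the median; it is the shift's spread that the margin measures: how near either level comes to the true value is another matter. Applied to this step, the rule turns -57.6 kcal/mol into -52.8 kcal/mol (plus 4.8 kcal/mol), where B3LYP-D3(BJ)/def2-TZVP gives -52.6 kcal/mol; 0.2 kcal/mol apart, inside the margin. With the geometries unchanged, a better level, ωB97M-V/def2-TZVP, gives this step a reaction energy of -63.4 kcal/mol.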